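`c1(cccs1)-c1ccc([NH2:5])[c:3]([NH:1][C:8](=[O:4])[c:2]2ccc(c[cH:6]2)[C@@H](C(NC)=O)N)c1`

On one side of the moving bond, C8 carries the carbonyl oxygen O4 and a benzene ring through C2. On the other side, N1 carries H1 and another benzene ring through C3, and that ring holds an amino group, with H5 on it, beside C3 and a thienyl ring further round. Here is the molecule: `c1(cccs1)-c1ccc([NH2:5])[c:3]([NH:1][C:8](=[O:4])[c:2]2ccc(c[cH:6]2)[C@@H](C(NC)=O)N)c1`. The moving part is C8-N1, the bond joining the carbonyl carbon to the amide nitrogen. The step is a turn around the bond from carbon to nitrogen of an N-aryl amide.

The forecaster read the start as the usual amide arrangement, with C3 on the side of O4, the aminophenyl ring anti to the benzoyl ring and H1 pointing away from O4. The end state brought the two rings to the same side, and the forecaster took this cis form as the less favoured one, paying through crowding between the rings, though twisting and face-to-face stacking could partly relieve it. It also gave up the electrostatic alignment of the normal amide and any contact between the ortho amino group and O4, while a weak contact from H1 to the amino nitrogen, available in both forms, was taken to cancel. The forecaster saw the barrier as the price of breaking the overlap between the N1 lone pair and the carbonyl, an overlap already weakened by the aryl ring on N1 competing for that pair and by the benzoyl ring conjugating with C8. The ortho amino group pushed density into the ring and made N1 a slightly better donor, but twisting limited that help. The saddle also lost the contacts resembling hydrogen bonds. There the forecaster pictured N1 pyramidalizing and C8-N1 stretching as it lost its partial double-bond character.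

The energies and structures were computed with OrbMol v2, a neural network potential. C3 and H1 trade places: C3 is on the side of O4 in the form it leaves, H1 in the form it reaches. The scale is gas-phase electronic energy, from the starting form. The path crosses a saddle point 14.0 kcal/mol above the start. The path was followed from a single starting conformer. Counted from the start, the final form is 1.2 kcal/mol higher, which leaves a barrier of 12.8 kcal/mol for the way back. On the barrier the forecaster offered 16.0 kcal/mol, which is 2.0 kcal/mol too high. For the end minus the start the forecast stood at 3.5 kcal/mol, 2.3 kcal/mol too high. The potential approximates ωB97M-V in def2-TZVPD.

Now the atoms around the bond, one at a time. In the form it leaves C8-N1 is 1.36 Å, at the transition state 1.44 Å, in the form it reaches 1.38 Å. For the axis at the transition state the guess, 1.44 Å, equals what was computed. The angle sum at N1 moves from 359° through about 330° in the transition structure to 357°. The dihedral angle O4-C8-N1-H1 reads 66° at the transition state, against about -170° in the form it leaves and about 0° in the form it reaches. The dihedral angle O4-C8-N1-C3 is about 0° in the form it leaves, -55° at the transition state and about 160° in the form it reaches. At the transition state C3 and H1 straddle the carbonyl plane and lean toward O4.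

The amino group on the ring tells its own part of the story. H5···O4 runs from 2.0 Å through 2.2 Å at the transition state to 4.1 Å. The forecaster's guess that the saddle would lose this contact did not hold. The two rings join in as well. A turn about C2-C8 comes with the motion, and N1-C3 turns as well on the way. At the transition state the twist about C2-C8 (zero when flat) comes to about 0°; it is about 30° in the form it leaves and about 40° in the form it reaches. C8-C2 goes from 1.50 Å through 1.49 Å at the transition state to 1.50 Å. Just one of the two ways over the top was calculated.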